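The reaction as drawn is `C[N+:3](=[CH2:7])[C-:5](CC#N)[CH:1]=[C:2](C)[CH3:8]>>C[N:3]([CH3:7])/[C:5](CC#N)=[CH:1]\[C:2](C)=[CH2:8]`. On the left, N3 carries a formal positive charge, a methyl group and the methylene carbon C7, to which it is doubly bonded. Its third neighbour, C5, carries a formal negative charge, a cyanomethyl group and the vinyl carbon C1. C1 is doubly bonded to C2, and C2 bears two methyl groups, of which C8 is the one that holds H8. As drawn, from left to right, this step is a [1,6] shift of hydrogen from a methyl group, cis to the dipole on the far carbon of the vinyl group, to the methylene end of a vinyl azomethine ylide, giving an N-methyl-1-aminodiene.

Reading across the arrow, H8-C8 breaks and H8-C7 forms, so C7 ends up as a second methyl group on N3. The bonds between the heavy atoms change in the same step: N3-C7 drops to a single bond, C2-C1 drops to a single bond, C1-C5 rises to a double bond and C8-C2 rises to a double bond. This leaves a diene with the amino nitrogen on C5, and the cyanomethyl group stays on C5 on both sides of the arrow.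

The saddle point of this step and the minima on both sides were optimised at B3LYP-D3(BJ)/def2-SVP, and every other level here is a single point on those geometries. How high is the barrier that H8 has to cross on its way from C8 to C7? How far does that number differ from one level to the next? And what becomes of the reaction energy? What follows is electronic energy at B3LYP-D3(BJ)/def2-SVP in the gas phase, with each barrier counted from the reactant at its lowest located minimum, wherever nothing else is named.

The shifts come first. One single point keeps the functional and the basis set and leaves out the dispersion term. At B3LYP-D3(BJ)/def2-SVP, in electronic energy, the D3(BJ) dispersion term moves the barrier, counted from the reactant at its lowest located minimum, by 0.7 kcal/mol: the two values count as about the same. Three further levels change the functional, and two of them change the basis set as well. The first of the three changes both. In electronic energy in the gas phase, the change from B3LYP-D3(BJ)/def2-SVP to M06-2X/6-31G(d)//B3LYP-D3(BJ)/def2-SVP raises the barrier, counted from the reactant at its lowest located minimum, by 1.6 kcal/mol. The second keeps the basis set of the optimisation. In electronic energy in the gas phase, the change from B3LYP-D3(BJ)/def2-SVP to PBE0-D3(BJ)/def2-SVP//B3LYP-D3(BJ)/def2-SVP lowers the barrier, counted from the reactant at its lowest located minimum, by 1.7 kcal/mol. The third again changes both. In electronic energy in the gas phase, the change from B3LYP-D3(BJ)/def2-SVP to ωB97M-V/def2-TZVP//B3LYP-D3(BJ)/def2-SVP raises the barrier, counted from the reactant at its lowest located minimum, by 2.7 kcal/mol.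

The barriers themselves come in the same order. Level after level on the same structures (the saddle point and the minima on both sides, from B3LYP-D3(BJ)/def2-SVP), the barrier in electronic energy above the reactant at its lowest located minimum in the gas phase reads 7.2 kcal/mol at B3LYP-D3(BJ)/def2-SVP, 7.9 kcal/mol at B3LYP/def2-SVP, 8.8 kcal/mol at M06-2X/6-31G(d), 5.5 kcal/mol at PBE0-D3(BJ)/def2-SVP and 9.9 kcal/mol at ωB97M-V/def2-TZVP.

Now the other end of the path, the diene against the starting structure. At the level of the optimisation, the calculation arrives at a -19.1 kcal/mol reaction energy at B3LYP-D3(BJ)/def2-SVP in the gas phase, in electronic energy, between the reactant and the product, each at its lowest located minimum. The single points then give a -18.5 kcal/mol reaction energy at B3LYP/def2-SVP//B3LYP-D3(BJ)/def2-SVP in the gas phase, in electronic energy, between the reactant and the product, each at its lowest located minimum and a -23.2 kcal/mol reaction energy at M06-2X/6-31G(d)//B3LYP-D3(BJ)/def2-SVP in the gas phase, in electronic energy, between the reactant and the product, each at its lowest located minimum. The remaining two are a -18.8 kcal/mol reaction energy at PBE0-D3(BJ)/def2-SVP//B3LYP-D3(BJ)/def2-SVP in the gas phase, in electronic energy, between the reactant and the product, each at its lowest located minimum and a -23.7 kcal/mol reaction energy at ωB97M-V/def2-TZVP//B3LYP-D3(BJ)/def2-SVP in the gas phase, in electronic energy, between the reactant and the product, each at its lowest located minimum.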